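`[CH:5]#[N+:7][NH-:3].CC(=O)C1=CC(=O)[CH:9]=[CH:6]C1=O`

Two bonds have to be made in this case, C5-C9 and N3-C6, and none has to be broken outright. The three-atom partner, `[CH:5]#[N+:7][NH-:3]`, carries C5 at one end and N3 at the other, with N7 between them; as drawn, N7 bears the positive formal charge and N3 the negative one. The second partner, `CC(=O)C1=CC(=O)[CH:9]=[CH:6]C1=O`, is a six-membered ring with two ring carbonyl groups and two ring double bonds. One of these double bonds carries the acetyl group. The other one, C9-C6, carries only hydrogen atoms, and it is this one that reacts. In the product, `CC(=O)C1=CC(=O)[C@@H:9]2[CH:5]=[N:7][NH:3][C@@H:6]2C1=O`, C9 is joined to C5 and C6 to N3, so a new five-membered ring is fused to the six-membered one. Within that new ring the drawn structures show what accompanies the two new bonds. C5-N7 drops to a double bond, and C9-C6 drops to a single bond. The whole change is `[CH:5]#[N+:7][NH-:3].CC(=O)C1=CC(=O)[CH:9]=[CH:6]C1=O>>CC(=O)C1=CC(=O)[C@@H:9]2[CH:5]=[N:7][NH:3][C@@H:6]2C1=O`, and at the saddle point the reacting atoms close a ring of five.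

The drawing leaves several things open. Does the path pass through one stage or through several? Where on it does the transition state lie? How high is the climb, and how long are the two new bonds at the points that can be inspected?

Some conventions are needed for what comes next. Throughout, charges are IAO charges and bond orders are Wiberg bond orders in the IAO basis. For the energies, unless something else is named, an energy here is an electronic energy at B3LYP-D3(BJ)/def2-SVP in the gas phase, and a barrier is counted from the complex of the two partners.

On the shape of the path, the computed profile is plain: the path has a single stage. The account can then go along it from the reactant end, watching the two contacts between the partners. At the point taken up to begin with, the separations of C5 from C9 and of N3 from C6 are what there is to look at, and at 25% of the stretch of the path in which the bonds change the electronic energy at B3LYP-D3(BJ)/def2-SVP in the gas phase is 5.9 kcal/mol above the complex of the two partners, with C5-C9 at 2.44 Å (bond order 0.15), N3-C6 at 2.50 Å (0.13).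

The next thing to locate is the top of the profile. In the calculation, the transition state lies at 36% of the stretch of the path in which the bonds change, and judged by how far the bond changes have come, the transition state is early. The climb comes out as a 6.8 kcal/mol barrier in electronic energy above the complex of the two partners at B3LYP-D3(BJ)/def2-SVP in the gas phase. A single-point evaluation on the same geometries yields an 8.1 kcal/mol barrier in electronic energy above the complex of the two partners at ωB97M-V/def2-TZVP//B3LYP-D3(BJ)/def2-SVP in the gas phase.

How far along the path does each new bond reach its midpoint? For the carbon-carbon contact, C5-C9 is half changed at 51% of the stretch of the path in which the bonds change; for the nitrogen-carbon contact, N3-C6 is half changed at 60% of that stretch. These two positions are what the calculation offers on the matter, and this discussion adds no reading to them.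

What remains is the product end, where the five-membered ring is closed and the lengths of its two new bonds can be inspected along with the energy: at 100% of the stretch of the path in which the bonds change the electronic energy at B3LYP-D3(BJ)/def2-SVP in the gas phase is 41.4 kcal/mol below the complex of the two partners, with C5-C9 at 1.54 Å (bond order 0.95), N3-C6 at 1.58 Å (0.90).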